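Question: for the addition of the azide `N#CC[N:3]=[N+:9]=[N-:6]` to the alkene `C/[CH:4]=[CH:1]/C`, follow the reaction along its computed path and state where the transition state lies and how high it is.

Answer. The bonds change within a ring of five atoms: N3, N9 and N6 of the azide, and C4 and C1 of the alkene. With labels the reaction is `N#CC[N:3]=[N+:9]=[N-:6].C/[CH:4]=[CH:1]/C>>C[C@H:4]1[N:3](CC#N)[N:9]=[N:6][C@@H:1]1C`. In the azide, N3 carries the cyanomethyl group, N9 is the central nitrogen with the formal positive charge, and N6 is the terminal nitrogen with the formal negative charge. In the alkene, C4 and C1 are the two carbons of the double bond, and each carries one methyl group and one hydrogen. Two new bonds close the ring. N3-C4 forms between the substituted nitrogen and one alkene carbon. N6-C1 forms between the terminal nitrogen and the other alkene carbon. Inside the ring, C4-C1 drops to a single bond, and N3-N9 drops to a single bond as well. The product `C[C@@H:4]1[C@@H:1](C)[N:6]=[N:9][N:3]1CC#N` is a five-membered ring with three adjacent nitrogens, a nitrogen-nitrogen double bond between N9 and N6, and the two methyl groups on neighbouring ring carbons. The cyano group and the methylene that links it to N3 appear unchanged on both sides of the equation.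

The structures leave these questions open. How many stages does the path have? Where on it does the transition state lie? How long are the two new bonds there, and how high is the barrier?

Two conventions come before any number. For the bonds, bond orders are Wiberg bond orders in the IAO basis. For the energies, what follows is electronic energy at B3LYP-D3(BJ)/def2-SVP in the gas phase wherever nothing else is named, with each barrier counted from the complex of the two partners.

On the number of stages, the path has a single stage. There is thus no intermediate to describe, and the answer can go through the path point by point.

The place to begin is the reactant end, and the things to look at are the two nitrogen-carbon distances across the open ring. In the calculation, 4% into the stretch of the path in which the bonds change, the electronic energy at B3LYP-D3(BJ)/def2-SVP in the gas phase stands at 10.3 kcal/mol above the complex of the two partners; N3-C4 is 2.55 Å long (bond order 0.06), N6-C1 is 2.56 Å long (0.06).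

The next thing to look at is the top of the energy profile, again with the same two contacts in view. As for its position, the transition state comes at 41% of the stretch of the path in which the bonds change. At that place, 41% into the stretch of the path in which the bonds change, the electronic energy at B3LYP-D3(BJ)/def2-SVP in the gas phase stands at 17.7 kcal/mol above the complex of the two partners; N3-C4 is 2.22 Å long (bond order 0.28), N6-C1 is 2.13 Å long (0.36). On the character of this saddle point, judged by how far the bond changes have come, the transition state is early.

How far along the path does each new bond reach the midpoint of its change? For the bond at the substituted nitrogen, N3-C4 reaches half of its change at 58% of the stretch of the path in which the bonds change. For the bond at the terminal nitrogen, N6-C1 reaches half of its change at 51% of that stretch.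

What remains is the height of the barrier. The path itself yields a 17.7 kcal/mol barrier in electronic energy above the complex of the two partners at B3LYP-D3(BJ)/def2-SVP in the gas phase. A single-point energy on the same geometries comes out as a 22.7 kcal/mol barrier in electronic energy above the complex of the two partners at ωB97M-V/def2-TZVP//B3LYP-D3(BJ)/def2-SVP in the gas phase.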